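How high is the barrier of this step at each level of theory we have, and how far do those numbers differ?

Let us begin with the drawing, since everything else hangs on it: `Cl[c:8]1o[cH:3][cH:6][cH:2]1.c1coc(C[CH:5]=[O:1])c1>>Cl[C@@:8]12O[C@@H:3]([CH:6]=[CH:2]1)[C@@H:5](Cc1ccco1)[O:1]2`. On the left, C8 of the furan ring carries the chlorine and stands next to the ring oxygen. C3, on the other side of that oxygen, carries a hydrogen. In the second molecule, the aldehyde group consists of C5 and O1, and C5 is joined through a methylene group to another furan ring, which looks the same on both sides of the arrow.

Now read across the arrow. Two bonds form, C3-C5 and C8-O1. On the right, C5-O1, C3-C6 and C2-C8 are each drawn as a single bond, and C6-C2 is drawn as a double bond. C8 ends up holding the chlorine and two oxygens. The step drawn here, read from left to right, is a hetero-Diels-Alder reaction of a diene with a heterodienophile.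

The saddle point and the minima on both sides were optimised at B3LYP-D3(BJ)/def2-SVP, and every other level is a single point on those structures. At the saddle point, the reacting atoms form a ring of six atoms, and the shape is endo.

That leaves three questions. How high is the saddle point at each level? Where do the products lie at each level, relative to the separated reactants? And how far does each barrier stand from the one at the level that gave the structures?

For the energies, what follows is electronic energy at B3LYP-D3(BJ)/def2-SVP in the gas phase, with each barrier counted from the separated molecules, wherever nothing else is named. The optimised structures have a barrier of 19.5 kcal/mol in electronic energy above the separated molecules at B3LYP-D3(BJ)/def2-SVP in the gas phase. A single point on them yields a barrier of 16.2 kcal/mol in electronic energy above the separated molecules at PBE0-D3(BJ)/def2-SVP//B3LYP-D3(BJ)/def2-SVP in the gas phase. The next single point yields a barrier of 20.9 kcal/mol in electronic energy above the separated molecules at ωB97M-V/def2-TZVP//B3LYP-D3(BJ)/def2-SVP in the gas phase. The remaining one yields a barrier of 19.1 kcal/mol in electronic energy above the separated molecules at M06-2X/6-31G(d)//B3LYP-D3(BJ)/def2-SVP in the gas phase.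

Now take the step from end to end, in the same order. The optimised structures have a reaction energy that comes to 1.8 kcal/mol in electronic energy between the separate, relaxed molecules of the two sides at B3LYP-D3(BJ)/def2-SVP in the gas phase. Then comes a reaction energy that comes to -5.7 kcal/mol in electronic energy between the separate, relaxed molecules of the two sides at PBE0-D3(BJ)/def2-SVP//B3LYP-D3(BJ)/def2-SVP in the gas phase. The next entry is a reaction energy that comes to -3.4 kcal/mol in electronic energy between the separate, relaxed molecules of the two sides at ωB97M-V/def2-TZVP//B3LYP-D3(BJ)/def2-SVP in the gas phase. The list closes with a reaction energy that comes to -6.2 kcal/mol in electronic energy between the separate, relaxed molecules of the two sides at M06-2X/6-31G(d)//B3LYP-D3(BJ)/def2-SVP in the gas phase.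

We can now set each barrier beside the one from the level that gave the structures, keeping the order once more. To begin, from B3LYP-D3(BJ)/def2-SVP to PBE0-D3(BJ)/def2-SVP//B3LYP-D3(BJ)/def2-SVP the barrier, counted from the separated molecules, falls by 3.3 kcal/mol; both barriers are in electronic energy in the gas phase. Next, from B3LYP-D3(BJ)/def2-SVP to ωB97M-V/def2-TZVP//B3LYP-D3(BJ)/def2-SVP the barrier, counted from the separated molecules, rises by 1.4 kcal/mol; both barriers are in electronic energy in the gas phase. Finally, from B3LYP-D3(BJ)/def2-SVP to M06-2X/6-31G(d)//B3LYP-D3(BJ)/def2-SVP the barrier, counted from the separated molecules, moves by 0.4 kcal/mol: the two values count as about the same; both barriers are in electronic energy in the gas phase.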